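A forecaster looking at this step could see the two structures, the bonds that change, the level and the medium. It could see no number of the calculation: no energy, no length, no charge. The drawing is this: `[CH2:6]=[N+:7]=[N-:5].C1C[CH:9]=[C:2](C2OCCO2)C1>>C1C[C@@H:9]2[CH2:6][N:7]=[N:5][C@:2]2(C2OCCO2)C1`. As drawn, from left to right, this step is a 1,3-dipolar cycloaddition of a diazo compound to an alkene. Partner A is `[CH2:6]=[N+:7]=[N-:5]`, which bears N5, C6 and N7, and partner B is `[CH:9]1=[C:2](C2OCCO2)CCC1`, which bears C2 and C9.

Read the drawing as a chemist would. Partner A is a chain of three atoms, with C6 as a methylene end, N7 in the middle with the formal plus charge, and N5 at the far end with the formal minus charge. Partner B is a five-membered carbocycle. C2 carries a dioxolane ring, C9 carries one hydrogen, and the two are joined by the ring's double bond. Two bonds form: C6 must find C9, and N5 must find C2. C9-C2 drops to a single bond, and C6-N7 drops to a single bond. The product holds a new five-membered ring with a nitrogen-nitrogen double bond in it, fused to the old carbocycle.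

The forecaster reasoned that the dioxolane ring on C2 would pull only weakly on the double bond and offer no conjugation. Partner B should then behave as an ordinary cyclic alkene with three substituents. The forecaster expected that the extra substitution and the dioxolane ring beside the forming N5-C2 bond would push the barrier toward the upper end of the range it had in mind. It reasoned that C2 would be shielded by that ring, so N5-C2 should lag and stay long at the saddle point. C6-C9 should run considerably ahead of it at the less substituted C9 and still be long. The forecaster argued that a strongly exothermic step should have an early transition state, because two sigma bonds would be built at the cost of two pi bonds.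

Now to the calculation. Here the path has a single stage, and the saddle point carries a single imaginary frequency of 457i cm-1. What does that saddle point look like? Partner A meets C9 with a C6-C9 distance of 2.24 Å at the transition state. The forecast of 2.20 Å for C6-C9 is 0.04 Å shorter than the calculated value and counts as a hit. On the nitrogen side, the optimised structure has an N5-C2 distance of 2.35 Å. The forecast of 2.50 Å for N5-C2 is 0.15 Å longer than the calculated value and counts as a hit. For comparison, the product end has a C6-C9 distance of 1.54 Å at the product end of the path and an N5-C2 distance of 1.50 Å.

How far have the bonds come at that point? The charges are IAO charges and the bond orders are of Wiberg's kind, in the IAO basis, at B3LYP-D3(BJ)/def2-SVP. The new contacts carry a bond order of 0.34 for C6-C9 at the transition state and a bond order of 0.25 for N5-C2. The bonds already in place carry a bond order of 1.31 for C6-N7, a bond order of 1.54 for C9-C2 and a bond order of 2.29 for N7-N5. C6-C9 has made 35% of its change in bond order, and N5-C2 has made 26% of its change in bond order. On average the two forming bonds stand at 30% of their change in bond order. C6-C9 makes up 68% of the stretching of the two forming bonds in the imaginary mode, and N5-C2 makes up 32% of the stretching of the two forming bonds in the imaginary mode. The blind forecast that the transition state would be early holds: the saddle point is early.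

Which way does the charge go? Partner A has given up 0.07 e of charge at the transition state, and partner B has taken up 0.07 e of charge at the transition state. At C6 the path runs from a charge of -0.42 e on C6 at the reactant end of the path to a charge of -0.29 e on C6 at the transition state.

Next come the energies. Energies are given in electronic energy at PBE0-D3(BJ)/def2-TZVP//B3LYP-D3(BJ)/def2-SVP in the gas phase and a barrier is counted from the separated molecules, unless something else is named. How much does it cost to bend the two molecules into their saddle-point shapes, and how much is paid back? The 17.3 kcal/mol of electronic energy to distort partner A, the 8.5 kcal/mol of electronic energy to distort partner B and the electronic interaction energy of -15.0 kcal/mol between them add up to the barrier of 10.8 kcal/mol in electronic energy above the separated molecules at B3LYP-D3(BJ)/def2-SVP in the gas phase. The electronic distortion energy of partner B at B3LYP-D3(BJ)/def2-SVP in the gas phase, 8.5 kcal/mol, is smaller than that of partner A, 17.3 kcal/mol. Does the medium move that barrier? The barrier, counted from the separated molecules, moves by 0.8 kcal/mol on the way from the gas phase into a conductor-like polarizable continuum model of acetonitrile, at B3LYP-D3(BJ)/def2-SVP, in electronic energy: the two values count as about the same. Over the whole step the calculation gives a reaction energy of -42.8 kcal/mol between the separate, relaxed molecules of the two sides, in electronic energy at PBE0-D3(BJ)/def2-TZVP//B3LYP-D3(BJ)/def2-SVP in the gas phase.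

That leaves the climb itself. With the saddle point and the minima on both sides kept as optimised at B3LYP-D3(BJ)/def2-SVP, the barrier in electronic energy above the separated molecules in the gas phase comes to 10.8 kcal/mol at B3LYP-D3(BJ)/def2-SVP, 10.0 kcal/mol at B3LYP-D3(BJ)/6-31G(d), 12.6 kcal/mol at M06-2X/6-31G(d), 17.1 kcal/mol at ωB97X-D/def2-TZVP and 12.8 kcal/mol at PBE0-D3(BJ)/def2-TZVP. The blind forecast of 17.0 kcal/mol for the barrier in electronic energy above the separated molecules at PBE0-D3(BJ)/def2-TZVP//B3LYP-D3(BJ)/def2-SVP in the gas phase lies 4.2 kcal/mol over the calculated value.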